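On seeing `[H]/[O+]=[C-:8]/[C:7]1=[C:5](O)[CH2:6]1` the forecaster thought of a three-membered ring that would open with the help of its own substituent. As drawn, C5, C6 and C7 make up the ring, C5 carries a hydroxyl group, C6 is the methylene member, and C7 bears the exocyclic carbon C8, which is itself joined to an oxygen. The product `O[C:8]#[C:7][C:5](O)=[CH2:6]` is an open chain. One ring bond, C6-C7, breaks. C8-C7 is drawn as a triple bond in the product, the bond from C8 to its oxygen, drawn double in the reactant, becomes single, and the double bond that the reactant has inside the ring appears in the product at the methylene end of the chain.

The forecaster reasoned that C8 is a carbene centre short of electrons and that it would act as an internal sink. It reasoned that the pair of the breaking ring bond would flow toward C8 as soon as that bond began to stretch. The lengthening should then be repaid at once by growing multiple bonding next to it. The forecaster argued that no atom has to travel through space, so that the motion would be the stretching of one ring bond along a chain already aligned for the shift of its pi electrons. On the energy side, the forecaster expected the product to profit both from the opening of the small ring and from the conversion of a carbene into an alkyne. The step should therefore release a great deal of energy, and the barrier was expected to be very low. The forecaster inferred that the saddle point would come early. The ring bond should there be stretched somewhat beyond its ring value, and the triple bond was expected to be only partly developed.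

The geometry comes before the energies. The optimised reactant has a C6-C7 distance of 1.55 Å at the reactant end of the path, and the saddle point shows a C6-C7 distance of 1.83 Å at the transition state. For this distance, the forecast of 1.80 Å for C6-C7 came out 0.03 Å too short, which counts as a hit.

The next question is how far the electronic reorganisation has come at that geometry. A convention is needed for it: by bond order is meant the Wiberg bond order in the IAO basis, by charge the IAO charge, at B3LYP-D3(BJ)/def2-SVP. The calculation finds C6-C7 with a bond order of 0.58 at the transition state, beside C8-C7 with a bond order of 1.66. The two remaining ring bonds appear as C5-C7 with a bond order of 1.42 and C5-C6 with a bond order of 1.23. Along the path the bonds change in one stage. Expressed as progress, C6-C7 stands at 35% of its change in bond order at the transition state. On the position of the saddle point along the path, the blind forecast that the transition state would be early holds: this is an early transition state.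

The charges on the two carbons of the breaking bond can be followed from the reactant to the saddle point. C6 carries a charge of -0.25 e on C6 at the reactant end of the path and a charge of -0.23 e on C6 at the transition state. For C7 the corresponding values are a charge of -0.11 e on C7 at the reactant end of the path and a charge of -0.10 e on C7 at the transition state.

There remain the energies, and their convention is stated once: barriers are counted from the minimum at the reactant end of the path; unless something else is named they are given in electronic energy, in the gas phase, at ωB97M-V/def2-TZVP//B3LYP-D3(BJ)/def2-SVP. Between the two ends of the path the calculation gives a reaction energy in electronic energy between the minima at the two ends of the path at ωB97M-V/def2-TZVP//B3LYP-D3(BJ)/def2-SVP in the gas phase that comes to -46.2 kcal/mol. The height of the saddle point depends on the functional used for the energy. The geometry level itself yields a barrier of 5.3 kcal/mol in electronic energy above the minimum at the reactant end of the path at B3LYP-D3(BJ)/def2-SVP in the gas phase. A single-point evaluation on the same structures leads to a barrier of 7.9 kcal/mol in electronic energy above the minimum at the reactant end of the path at M06-2X/def2-TZVP//B3LYP-D3(BJ)/def2-SVP in the gas phase. The reference treatment of this discussion arrives at a barrier of 7.3 kcal/mol in electronic energy above the minimum at the reactant end of the path at ωB97M-V/def2-TZVP//B3LYP-D3(BJ)/def2-SVP in the gas phase. The blind forecast of 6.0 kcal/mol for the barrier in electronic energy above the minimum at the reactant end of the path at ωB97M-V/def2-TZVP//B3LYP-D3(BJ)/def2-SVP in the gas phase came out 1.3 kcal/mol too low, which counts as a hit.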